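I have a forecast for this step, made from the structures alone: how close did it come to the calculation?

Let us begin with what the forecaster had in front of it. It could see the structures, the bonds that change, the level, the medium and what was being asked. It could see no number from the calculation, neither an energy nor a length. So let us look at the same drawing: `C=CC[N+:9](=[CH2:6])[O-:2].CN(C)C(=O)[CH:8]=[CH2:3]>>C=CC[N:9]1[CH2:6][C@@H:8](C(=O)N(C)C)[CH2:3][O:2]1`

The step drawn here, read from left to right, is a 1,3-dipolar cycloaddition of a nitrone to an alkene.

Partner A is `C=CC[N+:9](=[CH2:6])[O-:2]`, which bears O2, C6 and N9, and partner B is `[CH2:3]=[CH:8]C(=O)N(C)C`, which bears C3 and C8.

Read the drawing slowly, atom by atom. In partner A, N9 carries a positive formal charge and O2 a negative one, N9 is double-bonded to the methylene end C6, and N9 also bears an allyl group. In partner B, C8 is double-bonded to the methylene end C3 and bears the dimethylcarbamoyl group. Two bonds form, C6-C8 and O2-C3. C6-N9 drops to a single bond, and C8-C3 drops to a single bond. The product holds a ring of five atoms, N9, C6, C8, C3 and O2, with the dimethylcarbamoyl group on C8 and the allyl group still on N9.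

Now follow the forecaster's thinking. The forecaster reasoned that the main contact would be between the filled orbital of partner A and the empty orbital of partner B. It reasoned that the amide carbonyl would draw electron density out of the alkene and lower that empty orbital, and that this should ease the step. The forecaster thought that the largest coefficient of that empty orbital would lie on C3. It argued that O2 would be the more nucleophilic end of partner A and that C3 would be the more electrophilic end of partner B. The forecaster concluded that O2-C3 should be the shorter forming bond at the transition state and that C6-C8 should be the longer one. It expected both forming bonds to be long at that point. It concluded as well that the transition state should lie early. The forecaster reasoned its way to one figure for the barrier and one length for each forming bond.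

Now the calculation, one question at a time, starting with the geometry. The saddle point of this exo path, with the amide carbonyl group s-trans to the reacting double bond beside it, has a single imaginary frequency of 399i cm-1. The path runs in one stage. Of the stretching of the two forming bonds in the imaginary mode, C6-C8 makes up 59%, and of the stretching of the two forming bonds in the imaginary mode, O2-C3 makes up 41%.

Take the carbon-carbon contact: the optimised structure has a C6-C8 distance of 2.19 Å at the transition state. The forecast of 2.25 Å for C6-C8 came out 0.06 Å too long, which counts as a hit.

For the carbon-oxygen contact, the same structure has an O2-C3 distance of 2.08 Å. The forecast of 2.10 Å for O2-C3 came out 0.02 Å too long, which counts as a hit. The finished ring has a C6-C8 distance of 1.56 Å at the product end of the path and an O2-C3 distance of 1.44 Å.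

Distances alone leave one question open, and for that we need a yardstick. By bond order is meant the Wiberg bond order in the IAO basis, by charge the IAO charge, at B3LYP-D3(BJ)/def2-SVP. How far have the new bonds come at the saddle point? The structure carries a C6-C8 bond order of 0.38 at the transition state and an O2-C3 bond order of 0.37. Among the bonds that the partners brought along, it has a C6-N9 bond order of 1.38, a C8-C3 bond order of 1.49 and an N9-O2 bond order of 1.20. The two forming bonds have made 39% of their change in bond order on average, with a synchronicity of 1.00 at the transition state. The blind forecast that the transition state would be early holds: the transition state is early.

That leaves the energies, and the terms for them come first. Here the level is ωB97M-V/def2-TZVP//B3LYP-D3(BJ)/def2-SVP in the gas phase, energies are told in enthalpy and a barrier is measured from the separated molecules, save where something else is named. Split the climb into the cost of bending each partner and the attraction between the bent partners: the 15.2 kcal/mol of electronic energy to distort partner A, the 10.2 kcal/mol of electronic energy to distort partner B and the electronic interaction energy of -20.5 kcal/mol between them add up to the barrier of 4.9 kcal/mol in electronic energy above the separated molecules at B3LYP-D3(BJ)/def2-SVP in the gas phase. Of the two partners, the electronic distortion energy of partner B at B3LYP-D3(BJ)/def2-SVP in the gas phase, 10.2 kcal/mol, is smaller than that of partner A, 15.2 kcal/mol. For the step as a whole, the calculation arrives at a reaction energy of -31.5 kcal/mol at ωB97M-V/def2-TZVP//B3LYP-D3(BJ)/def2-SVP in the gas phase, in enthalpy, between the separate, relaxed molecules of the two sides.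

The medium can be varied as well, here with two continuum models of toluene and acetonitrile. The barrier, counted from the separated molecules, rises by 1.4 kcal/mol on the way from the gas phase into the SMD (solvation model based on density) continuum model of toluene, at B3LYP-D3(BJ)/def2-SVP, in electronic energy. The barrier, counted from the separated molecules, rises by 2.4 kcal/mol on the way from the gas phase into the SMD (solvation model based on density) continuum model of acetonitrile, at B3LYP-D3(BJ)/def2-SVP, in electronic energy.

One last question remains, the height of the barrier in enthalpy, taken over a ladder of methods. Keeping the structures of the saddle point and of the minima on both sides as B3LYP-D3(BJ)/def2-SVP gave them, the barrier in enthalpy above the separated molecules in the gas phase is 6.0 kcal/mol at B3LYP-D3(BJ)/def2-SVP, 5.2 kcal/mol at B3LYP-D3(BJ)/6-31G(d), 6.5 kcal/mol at M06-2X/6-31G(d), 11.4 kcal/mol at M06-2X/def2-TZVP and 11.1 kcal/mol at ωB97M-V/def2-TZVP. The blind forecast of 14.0 kcal/mol for the barrier in enthalpy above the separated molecules at ωB97M-V/def2-TZVP//B3LYP-D3(BJ)/def2-SVP in the gas phase came out 2.9 kcal/mol too high.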